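Which bonds change when these two molecules join into one ring, and how high is the barrier on the way there?

Let us begin at the reactant end of the path, with the two molecules as they are drawn, and read the structures atom by atom: `CC(C)(C)[CH:2]=[N+:9]=[N-:6].c1cc([C:4]#[CH:5])ccn1>>CC(C)(C)[C@H:2]1[N:9]=[N:6][CH:5]=[C:4]1c1ccncc1`.

On the left stands `CC(C)(C)[CH:2]=[N+:9]=[N-:6]`. Its carbon C2 carries a tert-butyl group and one hydrogen, and it is double-bonded to N9, which bears the formal positive charge; N9 is double-bonded in turn to the terminal N6, which bears the formal negative charge. On the right stands `[CH:5]#[C:4]c1ccncc1`. There a pyridine ring sits on C4, C4 is triple-bonded to C5, and C5 carries the terminal hydrogen.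

As drawn, from left to right, this step is a 1,3-dipolar cycloaddition of a diazo compound to an alkyne.

The product is `CC(C)(C)[C@H:2]1[N:9]=[N:6][CH:5]=[C:4]1c1ccncc1`. Read around its ring and you meet C2, N9, N6, C5 and C4, which makes five atoms; the pyridine ring stands on C4 and the tert-butyl group stays on C2. Comparing the two sides of the arrow, two bonds form, C2-C4 and N6-C5. C2-N9 drops to a single bond, and C4-C5 drops to a double bond.

So the drawing tells us what has to change. It leaves open the energy along the way and the timing of the two new bonds, and those are the things to follow along the path.

We need a common footing for the numbers. The setting, unless another is named: electronic energy, B3LYP-D3(BJ)/def2-SVP, the gas phase, with a barrier measured from the complex of the two partners. Charges are IAO charges and bond orders are Wiberg bond orders in the IAO basis.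

Keep your eye on two pairs of atoms, C2 with C4 and N6 with C5, the pairs that end up bonded. The point at 26% of the stretch of the path in which the bonds change has an electronic energy at B3LYP-D3(BJ)/def2-SVP in the gas phase of 15.2 kcal/mol above the complex of the two partners, with 2.44 Å for C2-C4 (bond order 0.18), 2.28 Å for N6-C5 (0.21).

Where does the transition state lie? The transition state comes at 35% of the stretch of the path in which the bonds change. Judged by how far the bond changes have come at the transition state, 27% on average (under 40% early, over 60% late), the transition state is early; the per cent of the stretch says where it lies on the way, which is another measure.

How high does that point stand? The calculation gives a barrier of 16.2 kcal/mol in electronic energy above the complex of the two partners at B3LYP-D3(BJ)/def2-SVP in the gas phase. Beside it stands a barrier of 18.2 kcal/mol in electronic energy above the complex of the two partners at ωB97M-V/def2-TZVP//B3LYP-D3(BJ)/def2-SVP in the gas phase.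

Along the path the bonds change in one stage.

Do C2-C4 and N6-C5 change together, or does one run ahead of the other? Along the path C2-C4 and N6-C5 change together. For each bond taken alone, C2-C4 is half changed at 52% of the stretch of the path in which the bonds change, and N6-C5 is half changed at 53% of that stretch. At the transition state itself, N6-C5 and C2-C4 are about equally far along at the transition state.

Now return to C2-C4 and N6-C5, the two new bonds of the ring, on the other side of the barrier. The point at 98% of the stretch of the path in which the bonds change has an electronic energy at B3LYP-D3(BJ)/def2-SVP in the gas phase of 36.9 kcal/mol below the complex of the two partners, with 1.62 Å for C2-C4 (bond order 0.95), 1.50 Å for N6-C5 (1.05).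

The point at 98% of that stretch is not the path's end: its energy stands 12.8 kcal/mol above the minimum at the product end of the path. The step has a -49.7 kcal/mol reaction energy in electronic energy between the minima at the two ends of the path at B3LYP-D3(BJ)/def2-SVP in the gas phase.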